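`Brc1ccc([C:9]([CH:7]=[C:3]=[O:6])=[O:8])cc1.[CH2:1]=[O:2]>>Brc1ccc([C:9]2=[CH:7][C:3](=[O:6])[O:2][CH2:1][O:8]2)cc1`

`COC(=O)C[C:9](=[O:8])[CH:7]=[C:3]=[O:6].[CH2:1]=[O:2]>>COC(=O)C[C:9]1=[CH:7][C:3](=[O:6])[O:2][CH2:1][O:8]1`

The two reactions shown share their class: either one, taken from left to right as drawn, is a [4+2] cycloaddition of an alpha-oxoketene with a carbonyl compound to a 1,3-dioxin-4-one.

Common to the 4-bromophenyl member and the (methoxycarbonyl)methyl member: formaldehyde stands on the left-hand side, with C1 double-bonded to O2. Its partner is an alpha-oxoketene, where the ketone carbon C9 carries O8 and is joined through C7 to the ketene carbon C3, which carries O6. The right-hand side of each member is one molecule with a six-membered ring. Going round that ring: C9, C7, C3, O2, C1, O8. New on the right-hand side are O8-C1 and C3-O2, and these two bonds close the ring. No bond is lost outright, but three double bonds are gone: O8-C9 drops to a single bond, C7-C3 drops to a single bond, and C1-O2 drops to a single bond. C9-C7 rises to a double bond.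

The one group that is changed sits on C9: 4-bromophenyl in one member, (methoxycarbonyl)methyl in the other. On the left-hand side C9 is the ketone carbon; on the right-hand side it is the ring carbon bonded to O8 and C7. So on both sides the group stands directly on an atom whose bonds change. The bromine on the phenyl ring and the ester unit beyond the methylene are further off.

Two reaction energies within 1.0 kcal/mol of each other are too close to call; otherwise the more negative one is named as the lower; neither the kind of energy nor the medium changes: each number is an electronic reaction energy in the gas phase; the structures of reactants and products were optimised once, at B3LYP-D3(BJ)/def2-SVP, and both levels use them; right-hand side less left-hand side, taken between the separate, relaxed molecules of the two sides: that is either member's reaction energy.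

The reaction energies at B3LYP-D3(BJ)/def2-SVP are -36.7 kcal/mol (the 4-bromophenyl member) and -35.4 kcal/mol (the (methoxycarbonyl)methyl member); the 4-bromophenyl member's reaction energy is the lower of the two, by 1.3 kcal/mol.

At B3LYP-D3(BJ)/def2-TZVP, -30.5 kcal/mol is computed as the reaction energy of the 4-bromophenyl member, -29.3 kcal/mol as that of the (methoxycarbonyl)methyl member; the two differ by 1.2 kcal/mol, with the 4-bromophenyl member the lower.

The (methoxycarbonyl)methyl member's reaction energy less the 4-bromophenyl member's equals the energy of an exchange on paper, in which the (methoxycarbonyl)methyl member's reaction runs forwards and the 4-bromophenyl member's backwards.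

As the level changes, the 4-bromophenyl member's reaction energy shifts by +6.2 kcal/mol, the (methoxycarbonyl)methyl member's by +6.1 kcal/mol; the difference between the two changes by 0.1 kcal/mol, from +1.3 kcal/mol to +1.2 kcal/mol.

For this class the count runs over 828 pairs, which draw on 470 reactions: the median sizes are 7.5 kcal/mol for the shift of a reaction energy and 0.5 kcal/mol for the change of a difference; in eight pairs out of ten the change stays at 1.0 kcal/mol or less; a lower member is named at B3LYP-D3(BJ)/def2-SVP in 555 pairs; at B3LYP-D3(BJ)/def2-TZVP that member stays lower in 506, gives way in none, and the call is too close in 49; this pair was itself counted for the class.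

Looking ahead to the next pair of this class, the difference at B3LYP-D3(BJ)/def2-SVP is kept as the estimate at B3LYP-D3(BJ)/def2-TZVP, with 1.0 kcal/mol either way covering eight cases out of ten; in 506 of the 555 ranked pairs the lower member stays the same; a difference changes by 0.5 kcal/mol in the median, a reaction energy on its own shifts by 7.5 kcal/mol: at least twice as much; the counts compare one setting with the other and give no verdict on either level.

The rule, applied to this pair, misses by 0.1 kcal/mol, within the 1.0 kcal/mol allowed; the ranking is the same both times: the 4-bromophenyl member lies lower at B3LYP-D3(BJ)/def2-SVP and at B3LYP-D3(BJ)/def2-TZVP.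

How often such an estimate holds was counted on some computed cases of the class; for further cases it may hold less often.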